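Here is your step, as drawn: `CC(C)=[C:6]1[O:2][C:5](=O)[C@H:7]1c1ncco1>>CC(C)=[C:6]=[O:2].O=[C:5]=[CH:7]c1ncco1`. What sits on the reacting atoms? C6 carries a double bond out of the ring to a carbon with two methyl groups, C5 carries a carbonyl oxygen, and C7 carries a hydrogen and an oxazole ring, attached through the carbon between that ring's oxygen and nitrogen. As drawn, from left to right, this step is a [2+2] cycloreversion of a 4-alkylidene beta-lactone to two ketenes. What stands on the left? One molecule, `CC(C)=[C:6]1[O:2][C:5](=O)[C@H:7]1c1ncco1`, with a four-membered ring that holds one oxygen. What stands on the right? Two molecules: dimethylketene, `CC(C)=[C:6]=[O:2]`, and the ketene `O=[C:5]=[CH:7]c1ncco1`, which carries the oxazole ring. Which bonds are gone? C7-C6 breaks and C5-O2 breaks, and you can see that these two bonds share no atom. Which bonds are new? You will find no link between atoms that were apart on the left. C7-C5 rises to a double bond, and O2-C6 rises to a double bond. What becomes of C7? It is a stereocentre on the left, and the right side has none. Where do the ring atoms end up? C6 and O2 form the carbon-oxygen unit of dimethylketene, with the two methyl groups on the carbon that stood outside the ring. C5 and C7 belong to the other ketene, whose oxygen is the carbonyl oxygen of C5.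

In this class one molecule becomes two; the two reaction energies told here are taken between the separate, relaxed molecules of the two sides, as the product side's energy less the reactant side's; energies, geometries and harmonic frequencies alike come from B3LYP-D3(BJ)/def2-SVP, gas phase. This step has an electronic reaction energy of 29.0 kcal/mol; with zero-point energy it stands at 25.1 kcal/mol: a correction of -3.9 kcal/mol. Splitting one molecule into two turns some vibrations into free motion; each vibration holds zero-point energy even at absolute zero, and the product side carries less of that energy. Over 8,144 computed steps of every class in which one molecule becomes two (up to 24 non-hydrogen atoms), the middle one of the corrections is -3.8 kcal/mol; four in five stay between -5.0 kcal/mol and -2.4 kcal/mol; for any such step of a class not counted here: take 3.8 kcal/mol off its electronic reaction energy; margin 1.4 kcal/mol. Counting this class alone, 54 steps give a median correction of -4.9 kcal/mol, four in five between -5.3 kcal/mol and -4.5 kcal/mol; this step lies over that range. With the class known, take 4.9 kcal/mol off a further step's electronic reaction energy to get the one with zero-point energy, with a margin of 0.4 kcal/mol, as far as that range reaches from the median; what the margin covers is the correction's spread, not the error of a reaction energy. The coarser rule, worked on this step, gives 25.2 kcal/mol where the calculation has 25.1 kcal/mol: 0.1 kcal/mol apart, inside the coarser rule's margin of 1.4 kcal/mol. Worked with the class's median, 29.0 kcal/mol less 4.9 kcal/mol comes to 24.1 kcal/mol, 1.0 kcal/mol from the computed 25.1 kcal/mol, outside the class's margin of 0.4 kcal/mol; here the coarser rule comes nearer.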